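The reacting atoms of this step form a ring of six atoms at the transition state, and the reaction as drawn shows which atoms these are: `C[CH:3]([C:5](N)=[O:9])[NH2:6].O[OH:1]>>C[CH:3]([O:1]O)[C:5](N)([OH:9])[NH2:6]`. Going round the ring, one meets O1, H1, O9, C5, N6 and C3, and then O1 again. On the left stand the amide `CC(N)C(N)=O` and hydrogen peroxide `OO`; on the right stands the single molecule `CC(OO)C(N)(N)O`.

In the amide, C3 bears the methyl group, the amino nitrogen N6 and the carbon C5, while C5 bears a second amino group and the carbonyl oxygen O9. In the peroxide, O1 carries H1. On the right, N6 is bonded to C5, O1 to C3 and the former H1 to O9, and the oxygen-oxygen bond of the peroxide is still in place. Three new bonds form: C5-N6, O9-H1 and C3-O1. Two bonds break: O1-H1 and C3-N6. C5-O9 drops to a single bond, and C5 ends up with four single bonds: two to nitrogen, one to oxygen and one to C3.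

All of this belongs to one reaction step, and several things remain open. Where on the path does the transition state lie, and how high is it? Do the bonds change together or one after the other? How do the new bonds compare at the transition state?

The bond orders are of Wiberg's kind, in the IAO basis. What follows is electronic energy at B3LYP-D3(BJ)/def2-SVP in the gas phase wherever nothing else is named, with each barrier counted from the complex of the two partners.

Along the path there are two atoms to look at: the nitrogen N6, bonded to C3 on the left of the reaction and to C5 on the right, and the hydrogen H1, bonded to O1 on the left and to O9 on the right. At 25% of the stretch of the path in which the bonds change the electronic energy at B3LYP-D3(BJ)/def2-SVP in the gas phase is 53.6 kcal/mol above the complex of the two partners, with C5-N6 at 1.62 Å (bond order 0.60), O9-H1 at 1.56 Å (0.17), C3-O1 at 2.66 Å (0.01), O1-H1 at 1.03 Å (0.69), C3-N6 at 1.55 Å (0.86).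

The saddle point is the next place to look. The transition state comes at 50% of the stretch of the path in which the bonds change, and judged by how far the bond changes have come, the transition state is central. The climb to this saddle point amounts to a barrier of 74.2 kcal/mol in electronic energy above the complex of the two partners at B3LYP-D3(BJ)/def2-SVP in the gas phase, and beside it stands a barrier of 74.0 kcal/mol in electronic energy above the complex of the two partners at ωB97M-V/def2-TZVP//B3LYP-D3(BJ)/def2-SVP in the gas phase.

Now for the bonds at that saddle point. Of the three new bonds, C3-O1 is the one to set against the other two. At the transition state, C3-O1 is less advanced than C5-N6, and at the transition state, O9-H1 is further along than C3-O1. The two bonds to H1 come next: O1-H1 and O9-H1 are about equally far along at the transition state. For the two bonds that break, O1-H1 is further along than C3-N6 at the transition state.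

The question of sequence concerns the whole path. The path runs in one stage. Along the path C5-N6 changes before C3-N6, and along the path C5-N6 changes before C3-O1. Along the path O9-H1 and O1-H1 change together, and along the path O1-H1 changes before C3-O1. Where on the stretch do the carbon-nitrogen and carbon-oxygen bonds formed here stand? C5-N6 reaches half of its change at 19% of the stretch of the path in which the bonds change, and C3-O1 reaches half of its change at 68% of that stretch.

The atom to look at next is C3, which carries N6 on the left of the reaction and O1 on the right. At 98% of the stretch of the path in which the bonds change the electronic energy at B3LYP-D3(BJ)/def2-SVP in the gas phase is 30.5 kcal/mol above the complex of the two partners, with C5-N6 at 1.45 Å (bond order 0.99), O9-H1 at 0.98 Å (0.79), C3-O1 at 1.67 Å (0.80), O1-H1 at 1.82 Å (0.07), C3-N6 at 2.39 Å (0.04). The point at 98% of that stretch is not the path's end: its energy stands 14.1 kcal/mol above the minimum at the product end of the path. The calculation gives a 16.4 kcal/mol reaction energy in electronic energy between the minima at the two ends of the path at B3LYP-D3(BJ)/def2-SVP in the gas phase.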